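In `C[C:10]1=[C:4](C#N)[C@@:8]2(Cl)[CH:11]=[CH:7][C@@H:5]1[CH2:3][CH2:2]2>>C[c:10]1[cH:5][cH:7][cH:11][c:8](Cl)[c:4]1C#N.[CH2:3]=[CH2:2]`, chlorine sits on C8 and one hydrogen on C5, the two bridgehead carbons; C4, next to C8, carries the cyano group, and C10, next to C5, carries the methyl group.

The step drawn here, read from left to right, is a retro-Diels-Alder loss of an alkene from a bicyclooctadiene to an arene.

What joins the two bridgeheads in the reactant? Three two-carbon bridges do: C4 and C10, drawn double; C11 and C7, drawn double; and C2 and C3, drawn single. C2 and C3 are methylene carbons, with C2 bonded to C8 and C3 bonded to C5.

Which bonds break? C8-C2 breaks and C5-C3 breaks. C3-C2 rises to a double bond, and this bridge leaves as ethene, `C=C`.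

What becomes of the remaining atoms? The benzene ring of `C[c:10]1[cH:5][cH:7][cH:11][c:8](Cl)[c:4]1C#N` runs through C8, C4, C10, C5, C7 and C11. C8-C11, C8-C4, C7-C5 and C5-C10, drawn single in the reactant, gain double-bond character. C11-C7 and C10-C4, drawn double in the reactant, become ring bonds of the arene.

All barriers rest on electronic energies from B3LYP-D3(BJ)/def2-SVP; no structure was relaxed in a solvent model: each such model acts on the gas-phase geometries as they are; each barrier stands above the reactant at its lowest located minimum.

This step's barrier stands at 30.8 kcal/mol in the gas phase and at 31.0 kcal/mol in a conductor-like polarizable continuum model of toluene: a change of +0.2 kcal/mol.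

In the class as counted, 158 steps, this change of medium moves the barrier by -0.4 kcal/mol in the median; -0.6 kcal/mol to -0.1 kcal/mol covers eight of ten steps; this step is one of the counted; it lies above that span.

Where a further step of this class comes in, its barrier in the gas phase less 0.4 kcal/mol stands for the one in the conductor-like model of toluene, plus or minus 0.3 kcal/mol (so far does the span reach from its median); that margin is on the change of medium alone; more than half of the median shift is margin here (0.3 kcal/mol of 0.4 kcal/mol): the direction carries to a further step, the size much less so.

Carried out on this step, the rule gives 30.8 kcal/mol less 0.4 kcal/mol, that is 30.4 kcal/mol, while the conductor-like model of toluene gives 31.0 kcal/mol; the two lie 0.6 kcal/mol apart, outside the margin; with nothing taken off the gap would be 0.2 kcal/mol: on this step the rule does worse than leaving the barrier as it is.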